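The bonds to be made and broken are what you look for in this reaction, by their atom labels: `CC[C:2](C)=[N+:6]=[N-:3].OC[C:4]#[CH:7]>>CC[C@@:2]1(C)[N:6]=[N:3][CH:7]=[C:4]1CO`. As drawn, from left to right, this step is a 1,3-dipolar cycloaddition of a diazo compound to an alkyne.

Which bonds are new? Compare the two sides and you find two: C2-C4 forms, and N3-C7 forms. Which bonds are broken? As drawn, no bond between labelled atoms is lost altogether. What becomes of the bonds already there? C2-N6 is drawn double in the left-hand molecule, and it drops to a single bond. C4-C7 is drawn triple in the right-hand molecule, and it drops to a double bond. N6-N3 is drawn double on both sides of the arrow.

Now look at what each partner brings. The diazo compound `CC[C:2](C)=[N+:6]=[N-:3]` has a chain of three reacting atoms, C2, N6 and N3. N6 carries a formal positive charge and N3 a formal negative charge. What sits on C2? A methyl group and an ethyl group, so this carbon bears no hydrogen. The alkyne `[CH:7]#[C:4]CO` has a triple bond at the end of its chain. C7 is the terminal carbon and carries one hydrogen. C4 carries a hydroxymethyl group, a methylene group with a hydroxyl group on it. That methylene group stands next to the reacting atoms, and the hydroxyl group stands one atom further out.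

Which end meets which? The carbon with the methyl and ethyl groups, C2, bonds to C4, the alkyne carbon with the hydroxymethyl group. The terminal nitrogen, N3, bonds to C7, the alkyne carbon with the hydrogen.

What do you get? The product `CC[C@@:2]1(C)[N:6]=[N:3][CH:7]=[C:4]1CO` has a ring of five atoms, and going round it you meet C2, N6, N3, C7 and C4. C2 now holds four different groups: methyl, ethyl, N6 and C4. It is drawn with one configuration. N6 and N3 have no formal charges left. C7 keeps its hydrogen, and C4 keeps its hydroxymethyl group. At the saddle point, the reacting atoms form a ring of five atoms.

Counted from the complex of the two partners, the energies are electronic, at B3LYP-D3(BJ)/def2-SVP in the gas phase; how far a bond has come is measured by the share made of its change in Wiberg bond order from end to end of the path. The barrier comes to 13.1 kcal/mol, the reaction energy to -53.6 kcal/mol. The saddle point in numbers: C2-C4 2.32 Å (bond order 0.27) and N3-C7 2.28 Å (bond order 0.27). 25%: so far, on the mean, the two forming bonds have come at the saddle point; over 233 steps of the class, computed alike, the median is 27%, and the middle eight tenths run from 23% to 30%: this step lies inside that span. Halved at the median of their reaction energies, -44.0 kcal/mol, these steps show a median of 25% at the saddle points of the more downhill half and of 28% in the other half: in this class the bonds have come less far at the saddle points of the more downhill steps; this step is of the more downhill half. Three classes computed alike, in the order of their median reaction energies, each with that median and with the median of how far the bonds have come at its saddle points: this step's class, 233 steps: -44.0 kcal/mol, 27%; a transfer of two hydrogens from formic acid to a carbonyl group, drawn as one step, 66 steps: -17.7 kcal/mol, 42%; a Nazarov cyclisation, 34 steps: -2.8 kcal/mol, 45%. Within 4 points of the median of this step's class: there lie eight of ten or more of its steps, and so much a next step of the class has to allow for; less far the more downhill that next step is.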